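I start with what the forecaster had in front of it. It saw the structures, the bonds that change, the level and the medium. It saw no number from the calculation, neither an energy nor a length.

Here is the step as drawn: `COC(=O)c1ccc(-c2cc[c:8](-[c:9]3[n:4][o:5][c:3](=O)[o:1]3)s2)cc1>>COC(=O)c1ccc(-c2cc[c:8]([N:4]=[C:9]=[O:1])s2)cc1.O=[C:3]=[O:5]`.

The step drawn here, read from left to right, is a loss of carbon dioxide from a dioxazolone to an isocyanate (the Lossen type).

I read the drawing before anything else. The ring holds five atoms: C9, N4, O5, C3 and O1. C3 also carries a carbonyl oxygen outside the ring. C9 hangs on C8, a carbon of the thiophene ring. The far end of the thiophene carries a benzene ring with the ester group. On the product side, C8 sits on N4. C3 and O5 have left as carbon dioxide. C9 keeps N4 and O1 in the isocyanate. So C8-N4 forms, while C8-C9, N4-O5 and C3-O1 break. C9-O1 rises to a double bond, and so does O5-C3.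

Now the forecaster's line of thought. It reasoned that N4-O5 was the frailest link and would be the trigger. The nitrogen should then become electron-poor and should draw C8 across from C9. The forecaster expected this shift of the thienyl group to lag behind the nitrogen-oxygen cleavage. It reasoned that C8-N4 would be only beginning to form, at a long distance. The forecaster judged that C3-O1 would still be holding on, because C3 need not depart until the nitrogen had become electrophilic. The forecaster concluded that the transition state would be central. It argued that a thienyl group should migrate readily, and that the ring opening should still need heating. The forecaster guessed a figure for the barrier and for the lengths of C8-N4 and C3-O1.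

Now I turn to the calculation, and I take the geometry first. The optimised reactant has N4-O5 at 1.41 Å at the reactant end of the path and C3-O1 at 1.39 Å. Its link from the thiophene to the ring is C8-C9 at 1.44 Å.

I go to the bond that forms. The isocyanate has C8-N4 at 1.37 Å at the product end of the path. The transition state has C8-N4 at 2.11 Å at the transition state. The forecast of 2.10 Å for C8-N4 is 0.01 Å shorter than the calculated value and counts as a hit.

The ring bond at C3 is my next stop. The same structure has C3-O1 at 2.04 Å. The forecast of 1.50 Å for C3-O1 is 0.54 Å shorter than the calculated value.

Two lengths remain, and I note them both. The transition state has N4-O5 at 1.95 Å and C8-C9 at 1.50 Å.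

Distances are done, so I move to bond orders and charges. The charges are IAO charges and the bond orders are of Wiberg's kind, in the IAO basis, at B3LYP-D3(BJ)/def2-SVP.

I begin with the two bonds at C8. The transition state has C8-N4 with a bond order of 0.20 at the transition state and C8-C9 with a bond order of 0.90. The two ring bonds that break come next, with N4-O5 with a bond order of 0.34 and C3-O1 with a bond order of 0.24. The two bonds that gain order stand at C9-O1 with a bond order of 1.46 and O5-C3 with a bond order of 1.65.

I look at the two ring oxygens as well. The calculation has O5 with a charge of -0.21 e at the reactant end of the path and O5 with a charge of -0.32 e at the transition state. For the other oxygen I read O1 with a charge of -0.30 e at the reactant end of the path and O1 with a charge of -0.46 e at the transition state.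

Now I want the progress of each bond. C8-N4 stands at 17% of its change in bond order. C8-C9 stands at 18% of its change in bond order. N4-O5 stands at 66% of its change in bond order. C3-O1 stands at 75% of its change in bond order. Over the whole set, the four forming and breaking bonds have made 44% of their change in bond order on average. The blind forecast that the transition state would be central holds: this is a central transition state. The path has a single stage.

Only the energy is left. What follows is electronic energy with zero-point energy at ωB97M-V/def2-TZVP on geometries from B3LYP-D3(BJ)/def2-SVP in the gas phase, with each barrier counted from the reactant at its lowest located minimum, wherever nothing else is named.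

The step as a whole comes with a reaction energy of -38.4 kcal/mol in electronic energy with zero-point energy between the separate, relaxed molecules of the two sides at ωB97M-V/def2-TZVP//B3LYP-D3(BJ)/def2-SVP in the gas phase.

Between the reactant and the transition state lies a barrier that comes to 41.2 kcal/mol in electronic energy with zero-point energy above the reactant at its lowest located minimum at ωB97M-V/def2-TZVP//B3LYP-D3(BJ)/def2-SVP in the gas phase. The blind forecast of 32.0 kcal/mol for the barrier in electronic energy with zero-point energy above the reactant at its lowest located minimum at ωB97M-V/def2-TZVP//B3LYP-D3(BJ)/def2-SVP in the gas phase lies 9.2 kcal/mol under the calculated value.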